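How high is the barrier of the step `C1C[C:3](=[O+:8][BH3-:7])CCO1>>C1C[CH:3]([O:8][BH2:7])CCO1`, and on what does the quoted height depend?

As drawn, B7 carries H7 and two further hydrogens and is bonded to O8, which is double-bonded to C3. O8 bears the formal positive charge and B7 the formal negative charge. Two ring methylene groups stand next to C3. The ring as drawn has six members, one of them an oxygen. The H7-C3 bond forms, the B7-H7 bond breaks, and C3-O8 drops to a single bond. The step drawn here, read from left to right, is a hydride shift from boron to carbon in the Lewis adduct of a borane and a carbonyl compound.

The forecaster reasoned that H7 was already held close to C3. It expected the main cost to be the partial breaking of the B7-H7 bond and the loss of carbonyl pi bonding. The forecaster judged the boron-bound hydride a good donor and the oxygen-bound carbonyl a good acceptor. It expected a low barrier, somewhat above that of a bare aldehyde. The forecaster reasoned that the product would trade a weak boron-hydrogen bond and a polarized carbonyl for a strong carbon-hydrogen bond and a strong covalent boron-oxygen bond. It expected that exchange to be heavily downhill.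

A number needs a convention: what follows is electronic energy at ωB97M-V/def2-TZVP on geometries from B3LYP-D3(BJ)/def2-SVP in the gas phase wherever nothing else is named, with each barrier counted from the reactant at its lowest located minimum. In the calculation the step has a barrier of 17.3 kcal/mol in electronic energy above the reactant at its lowest located minimum at ωB97M-V/def2-TZVP//B3LYP-D3(BJ)/def2-SVP in the gas phase. On the height of this climb, the blind forecast of 9.0 kcal/mol for the barrier in electronic energy above the reactant at its lowest located minimum at ωB97M-V/def2-TZVP//B3LYP-D3(BJ)/def2-SVP in the gas phase lies 8.3 kcal/mol under the calculated value.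

The answer then depends on the kind of energy. Zero-point energy comes first, and the step has a barrier of 16.1 kcal/mol in electronic energy with zero-point energy above the reactant at its lowest located minimum at ωB97M-V/def2-TZVP//B3LYP-D3(BJ)/def2-SVP in the gas phase. Enthalpy comes next, with a barrier of 15.8 kcal/mol in enthalpy above the reactant at its lowest located minimum at ωB97M-V/def2-TZVP//B3LYP-D3(BJ)/def2-SVP in the gas phase. Free energy then gives a barrier of 16.8 kcal/mol in free energy (harmonic, 1 atm) above the reactant at its lowest located minimum at ωB97M-V/def2-TZVP//B3LYP-D3(BJ)/def2-SVP in the gas phase. Going from electronic energy to free energy (harmonic, 1 atm) at B3LYP-D3(BJ)/def2-SVP in the gas phase moves the barrier, counted from the reactant at its lowest located minimum, by 0.5 kcal/mol, which counts as about the same.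

The treatment of low modes after Grimme gives each vibration an entropy between that of a harmonic oscillator and that of a free rotor, closer to the rotor the softer the vibration, while zero-point energy and enthalpy stay harmonic. This treatment yields a barrier of 16.5 kcal/mol in free energy (low modes after Grimme, 1 atm) above the reactant at its lowest located minimum at ωB97M-V/def2-TZVP//B3LYP-D3(BJ)/def2-SVP in the gas phase. The standard state is the remaining choice, with a barrier of 16.8 kcal/mol in free energy (harmonic, 1 M) above the reactant at its lowest located minimum at ωB97M-V/def2-TZVP//B3LYP-D3(BJ)/def2-SVP in the gas phase and a barrier of 16.5 kcal/mol in free energy (low modes after Grimme, 1 M) above the reactant at its lowest located minimum at ωB97M-V/def2-TZVP//B3LYP-D3(BJ)/def2-SVP in the gas phase.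

From where is the climb counted? The path has a starting point of its own, and from there the step has a barrier of 17.3 kcal/mol in electronic energy above the minimum at the reactant end of the path at ωB97M-V/def2-TZVP//B3LYP-D3(BJ)/def2-SVP in the gas phase.

Where does the step lead? The path has a -28.9 kcal/mol reaction energy in electronic energy between the minima at the two ends of the path at ωB97M-V/def2-TZVP//B3LYP-D3(BJ)/def2-SVP in the gas phase. The geometry level shows a -28.3 kcal/mol reaction energy in electronic energy between the minima at the two ends of the path at B3LYP-D3(BJ)/def2-SVP in the gas phase. The molecules show a -34.8 kcal/mol reaction energy in electronic energy between the separate, relaxed molecules of the two sides at ωB97M-V/def2-TZVP//B3LYP-D3(BJ)/def2-SVP in the gas phase. The blind forecast of -38.0 kcal/mol for the reaction energy in electronic energy between the separate, relaxed molecules of the two sides at ωB97M-V/def2-TZVP//B3LYP-D3(BJ)/def2-SVP in the gas phase lies 3.2 kcal/mol under the calculated value.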